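`[CH:6]#[N+:1][CH2-:5].CN(C)C(=O)C[C:3]#[CH:2]>>CN(C)C(=O)C[C:3]1=[CH:2][CH:6]=[N:1][CH2:5]1`

`CC[C:6]#[N+:1][CH2-:5].CN(C)C(=O)C[C:3]#[CH:2]>>CC[C:6]1=[N:1][CH2:5][C:3](CC(=O)N(C)C)=[CH:2]1`

Each of the two reactions drawn here, read from left to right, is a 1,3-dipolar cycloaddition of a nitrile ylide to an alkyne.

The alkyne is common to the hydrogen member and the ethyl member: a terminal triple bond between C2, which carries a hydrogen, and C3, which carries a methylene group linked to the carbonyl carbon of a dimethylamide group. The ylide has the same core in both members: a methylene end, C5, with the formal negative charge, is bonded to N1, with the formal positive charge, and N1 is triply bonded to C6. Two bonds form in each reaction, C6-C2 and C5-C3, and none is drawn as breaking. The C2-C3 triple bond of the alkyne is drawn as a double bond in each product, and the triple bond of the ylide likewise appears as a double bond. Each product holds a five-membered ring of four carbons and one nitrogen. Its atoms run C3, C2, C6, N1, C5 and back to C3, and the dimethylamide side chain stays on C3. The one change lies on C6: the hydrogen member has a hydrogen there, the ethyl member an ethyl group. That group therefore sits directly on a reacting atom, the carbon that takes up the new bond to C2, and it stays on C6 in the product.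

A gap is called only where it is larger than 1.0 kcal/mol; the two barriers have the same kind of zero: the separated molecules; each structure is the one optimised at B3LYP-D3(BJ)/def2-SVP, whatever the level of its energy; the barriers are given in electronic energy, in the gas phase.

At B3LYP-D3(BJ)/def2-SVP the calculation gives 4.7 kcal/mol for the hydrogen member and 3.5 kcal/mol for the ethyl member: the two lie 1.2 kcal/mol apart, and the ethyl member has the lower barrier.

The hydrogen member's barrier stands at 6.9 kcal/mol and the ethyl member's at 5.8 kcal/mol at B3LYP-D3(BJ)/def2-TZVP; the gap is 1.1 kcal/mol, and the lower barrier is the ethyl member's.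

Set against B3LYP-D3(BJ)/def2-SVP, B3LYP-D3(BJ)/def2-TZVP moves the hydrogen member's barrier by +2.2 kcal/mol and the ethyl member's by +2.3 kcal/mol; the gap, the ethyl member's barrier less the hydrogen member's, goes from -1.2 kcal/mol to -1.1 kcal/mol: a move of 0.1 kcal/mol.

Taking the counted pairs of the class together, 260 pairs of 262 reactions, a barrier's move has a median size of 1.6 kcal/mol, a gap's move one of 0.2 kcal/mol, and eight of ten gaps move by no more than 0.5 kcal/mol; 177 of the pairs have a gap that is called at B3LYP-D3(BJ)/def2-SVP: at B3LYP-D3(BJ)/def2-TZVP the order is kept in 157 of these, turned round in none and too close to call in 20; this pair is among those counted.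

Should a further pair of this class come up, the gap at B3LYP-D3(BJ)/def2-SVP carries over to B3LYP-D3(BJ)/def2-TZVP as it is, within 0.5 kcal/mol in eight cases of ten; the barriers themselves move at least twice as far: 1.6 kcal/mol in the median against 0.2 kcal/mol; none of these numbers says how accurate either level is.

Worked on this pair: a move of 0.1 kcal/mol, within the allowance of 0.5 kcal/mol; and the order stands: the lower barrier is the ethyl member's at B3LYP-D3(BJ)/def2-SVP and at B3LYP-D3(BJ)/def2-TZVP.

How often such an estimate holds was counted on some computed cases of the class; for further cases it may hold less often.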